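Student: How high is the barrier when the carbamoyl group moves from nitrogen to carbon in this ring, and how near did a forecast from the structures alone come?

What the forecaster could see was the drawn reaction, the list of bonds that change, and the method to be used. It saw no energy, no distance and no bond order. Let us begin where it began, with the structures.

The reactant is `C[C:6]1=[CH:9][O:7][N:4]([C:1](N)=O)C1`, a ring of five atoms. In it O7 is bonded to N4 and to C9, C9 is doubly bonded to C6, and a methylene group links C6 back to N4. C6 bears a methyl group, and N4 bears the carbamoyl group through its carbon C1. The product is `C[C@:6]1([C:1](N)=O)C[N-:4][O+:7]=[CH:9]1`. The ring is still closed, but the carbamoyl group now stands on C6. To get there, C1-C6 forms and N4-C1 breaks. As drawn, C6-C9 drops to a single bond and C9-O7 rises to a double bond. The drawing leaves a formal positive charge on O7 and a formal negative charge on N4. The reacting atoms close a ring of four atoms at the transition state.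

From this the forecaster reasoned that a product with separated charges should lie high above the reactant where nothing surrounds the molecule to steady those charges. The forecaster concluded that the transition state should therefore look like the product. It expected the new bond to C6 to be already quite short there. The bond to nitrogen should be stretched, the forecaster thought, but it expected that bond to remain the shorter of the two, since an amide-type bond was thought to resist cleavage. On the barrier, the forecaster argued that an acyl group should migrate more easily than an alkyl group, and it guessed a high value all the same.

Now the calculation, geometry first. In the reactant it gives N4-C1 measuring 1.41 Å at the reactant end of the path. At the saddle point it finds C1-C6 at 2.02 Å and N4-C1 at 2.31 Å at the transition state, and the vibration that carries the molecule across has a single imaginary frequency of 443i cm-1. Where the path ends, the calculation gives C1-C6 measuring 1.57 Å at the product end of the path. As for the course of the path, the path has a single stage.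

Distances tell only part of how far each bond has come. For the rest we need two conventions: the charges are IAO charges and the bond orders are of Wiberg's kind, in the IAO basis, at B3LYP-D3(BJ)/def2-SVP. By this count, C1-C6 has made 50% of its change in bond order at the transition state, and N4-C1 has made 74% of its change in bond order. The two ring bonds that the drawing shifts appear in the calculation as C6-C9 with a bond order of 1.33 and C9-O7 with a bond order of 1.26. The nitrogen is drawn with a negative charge in the product, and the calculation assigns it a charge of -0.07 e on N4 at the reactant end of the path and then a charge of -0.26 e on N4 at the transition state.

That brings us to your question about the height. A word on the convention: what follows is electronic energy at ωB97M-V/def2-TZVP on geometries from B3LYP-D3(BJ)/def2-SVP in the gas phase wherever nothing else is named, with each barrier counted from the minimum at the reactant end of the path. For the climb the calculation gives a barrier of 66.2 kcal/mol in electronic energy above the minimum at the reactant end of the path at ωB97M-V/def2-TZVP//B3LYP-D3(BJ)/def2-SVP in the gas phase. For the whole step it gives a reaction energy of 46.6 kcal/mol in electronic energy between the minima at the two ends of the path at ωB97M-V/def2-TZVP//B3LYP-D3(BJ)/def2-SVP in the gas phase.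

We can now go through the forecast item by item. On the place of the transition state along the path: the blind forecast that the transition state would be late holds: this is a late transition state. On the forming bond: the blind forecast of 2.05 Å for C1-C6 at the transition state came out 0.03 Å too long, which counts as a hit. On the breaking bond: the forecast of 1.95 Å for N4-C1 came out 0.36 Å too short. On the barrier: the blind forecast of 38.0 kcal/mol for the barrier in electronic energy above the minimum at the reactant end of the path at ωB97M-V/def2-TZVP//B3LYP-D3(BJ)/def2-SVP in the gas phase came out 28.2 kcal/mol too low.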